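Two bonds have to be made in `O=[C:2]=[C:3](Cl)Cl.CC(C)(Br)[C:6]#[CH:9]>>CC(C)(Br)[C:6]1=[CH:9][C:2](=O)[C:3]1(Cl)Cl`, C3-C6 and C2-C9, and no bond has to be broken outright. C3 is the ketene carbon that carries the two chlorine atoms, and C2 is its neighbour, the carbon that carries the oxygen. C6 is the inner carbon of the alkyne, joined to the carbon that bears the bromine atom and two methyl groups, and C9 is the terminal carbon with its hydrogen. Read from the drawing, C3-C2 drops to a single bond, and C9-C6, a triple bond on the left, stands as a double bond on the right. The product holds a four-membered ring of C2, C3, C6 and C9, with the carbonyl group at C2 and both chlorine atoms at C3.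

As drawn, from left to right, this step is a [2+2] cycloaddition of a ketene with an alkyne to a cyclobutenone.

The structures of the saddle point and of the minima on both sides come from an optimisation at B3LYP-D3(BJ)/def2-SVP, and every other level in this paragraph is a single point on those geometries. Two questions are open. How high is the barrier to the joining of these two molecules, and how much energy separates the two sides? And how far do those two numbers differ from one level to another?

The setting, unless another is named: electronic energy, B3LYP-D3(BJ)/def2-SVP, the gas phase, with a barrier measured from the separated molecules. The calculation gives a barrier that comes to 7.9 kcal/mol in electronic energy above the separated molecules at B3LYP-D3(BJ)/def2-SVP in the gas phase. The step as a whole comes with a reaction energy of -60.4 kcal/mol in electronic energy between the separate, relaxed molecules of the two sides at B3LYP-D3(BJ)/def2-SVP in the gas phase.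

The next level changes the basis set alone. On those geometries the computation yields a barrier that comes to 6.5 kcal/mol in electronic energy above the separated molecules at B3LYP-D3(BJ)/6-31G(d)//B3LYP-D3(BJ)/def2-SVP in the gas phase. For the whole step it returns a reaction energy of -61.1 kcal/mol in electronic energy between the separate, relaxed molecules of the two sides at B3LYP-D3(BJ)/6-31G(d)//B3LYP-D3(BJ)/def2-SVP in the gas phase. Going from B3LYP-D3(BJ)/def2-SVP to B3LYP-D3(BJ)/6-31G(d)//B3LYP-D3(BJ)/def2-SVP, in electronic energy in the gas phase, lowers the barrier, counted from the separated molecules, by 1.4 kcal/mol.

The level after that keeps the basis set of the optimisation and changes the functional alone. On the same geometries there is a barrier that comes to 12.3 kcal/mol in electronic energy above the separated molecules at ωB97X-D/def2-SVP//B3LYP-D3(BJ)/def2-SVP in the gas phase. For the whole step, the computed result is a reaction energy of -65.0 kcal/mol in electronic energy between the separate, relaxed molecules of the two sides at ωB97X-D/def2-SVP//B3LYP-D3(BJ)/def2-SVP in the gas phase. Going from B3LYP-D3(BJ)/def2-SVP to ωB97X-D/def2-SVP//B3LYP-D3(BJ)/def2-SVP, in electronic energy in the gas phase, raises the barrier, counted from the separated molecules, by 4.4 kcal/mol.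

The remaining level changes both functional and basis set. On the same geometries the computation arrives at a barrier that comes to 13.9 kcal/mol in electronic energy above the separated molecules at M06-2X/def2-TZVP//B3LYP-D3(BJ)/def2-SVP in the gas phase. The whole step then carries a reaction energy of -53.5 kcal/mol in electronic energy between the separate, relaxed molecules of the two sides at M06-2X/def2-TZVP//B3LYP-D3(BJ)/def2-SVP in the gas phase. Going from B3LYP-D3(BJ)/def2-SVP to M06-2X/def2-TZVP//B3LYP-D3(BJ)/def2-SVP, in electronic energy in the gas phase, raises the barrier, counted from the separated molecules, by 6.0 kcal/mol.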